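Question: for the step `C[Si](C)(C)[C:5]1=[CH:3][CH2:4][S:1](=O)(=O)[CH2:9]1>>C[Si](C)(C)[C:5]([CH:3]=[CH2:4])=[CH2:9].O=[S:1]=O`, how high is the barrier, and how far have the changing bonds come at the top of it?

The forecaster reasoned from the structures, the bonds that change, the level and the medium alone; it reasoned with no number of the calculation at hand. The drawing can be read directly. The ring has five atoms: S1, C4, C3, C5 and C9. S1 carries two oxygen atoms and stands between two methylene carbons, C4 and C9. C3 carries one hydrogen and shares the ring double bond with C5, and C5 also bears the trimethylsilyl group. C4-S1 and C9-S1 break, and sulfur dioxide leaves. C4-C3 rises to a double bond, C5-C9 rises to a double bond, and C3-C5 drops to a single bond. C3 and C5 become the inner carbons of the diene, and C4 and C9 become its methylene ends.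

The step drawn here, read from left to right, is a cheletropic loss of sulfur dioxide from a 3-sulfolene to a diene.

The forecaster assumed that the two carbon-sulfur bonds would break in concert. It expected them to stay roughly equivalent unless substitution unbalanced them. The forecaster judged that the silyl group on C5 would unbalance them only slightly. It expected C9-S1 to be marginally longer than C4-S1. The forecaster argued that conjugation with the silyl group should favour the emerging C5-C9 double bond. Both bonds were expected to stretch clearly beyond their normal length. The forecaster reasoned that the sulfur-carbon bonds were strong. It reasoned that the diene and the stable small molecule would supply some driving force. It thought a silyl group would do little to lower the barrier. The forecaster pictured a central transition state. It expected the shift of the double bonds to have come roughly midway by then.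

How high is the climb, then? The answer needs its frame. Barriers are counted from the minimum at the reactant end of the path; unless something else is named they are given in electronic energy, in the gas phase, at ωB97M-V/def2-TZVP//B3LYP-D3(BJ)/def2-SVP. The climb comes out as a 34.5 kcal/mol barrier in electronic energy above the minimum at the reactant end of the path at ωB97M-V/def2-TZVP//B3LYP-D3(BJ)/def2-SVP in the gas phase. The blind forecast of 35.0 kcal/mol for the barrier in electronic energy above the minimum at the reactant end of the path at ωB97M-V/def2-TZVP//B3LYP-D3(BJ)/def2-SVP in the gas phase came out 0.5 kcal/mol too high, which counts as a hit. Across the step the calculation finds a reaction energy in electronic energy between the minima at the two ends of the path at ωB97M-V/def2-TZVP//B3LYP-D3(BJ)/def2-SVP in the gas phase that comes to 16.4 kcal/mol.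

What kind of path is it? The path has a single stage, with a single imaginary frequency of 299i cm-1.

Next come the two breaking bonds. The ring holds C4-S1 at 1.84 Å at the reactant end of the path and C9-S1 at 1.84 Å. How far has each stretched at the top of the climb? The computed geometry has C4-S1 at 2.43 Å at the transition state. The forecast of 2.42 Å for C4-S1 came out 0.01 Å too short, which counts as a hit. The other bond comes with C9-S1 at 2.21 Å. The forecast of 2.48 Å for C9-S1 came out 0.27 Å too long. Side by side, C9-S1 at the transition state, 2.21 Å, is shorter than C4-S1, 2.43 Å.

Bonding and charge are the next questions. By bond order is meant the Wiberg bond order in the IAO basis, by charge the IAO charge, at B3LYP-D3(BJ)/def2-SVP. Sulfur is still held by C4-S1 with a bond order of 0.29 at the transition state and C9-S1 with a bond order of 0.40. Along the carbon chain the optimised structure has C4-C3 with a bond order of 1.44, C5-C9 with a bond order of 1.34 and C3-C5 with a bond order of 1.45. The charges begin with 1.91 e on S1 at the reactant end of the path and 1.52 e on S1 at the transition state. One methylene end has -0.45 e on C4 at the reactant end of the path and -0.31 e on C4 at the transition state. The other methylene end has -0.44 e on C9 at the reactant end of the path and -0.33 e on C9 at the transition state.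

How far along is the change as a whole? C4-S1 has covered 61% of the way to its product bond order, and C9-S1 has covered 49% of the way to its product bond order. C4-S1 makes up 46% of the stretching of the two breaking bonds in the imaginary mode, and C9-S1 makes up 54% of the stretching of the two breaking bonds in the imaginary mode. The two breaking bonds have made 55% of their change in bond order on average at the transition state, with a synchronicity of 0.89 at the transition state. The blind forecast that the transition state would be central holds: the transition state is central.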